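The bonds to be made in `[CH:4]#[N+:3][NH-:2].CCC[CH:1]=[CH2:9]>>CCC[C@H:1]1[CH:4]=[N:3][NH:2][CH2:9]1` are C4-C1 and N2-C9; none is broken outright, and the remaining drawn change lies in C4-N3 and C1-C9. As drawn, from left to right, this step is a 1,3-dipolar cycloaddition of a nitrile imine to an alkene. The nitrile imine `[CH:4]#[N+:3][NH-:2]` is an open chain of three heavy atoms, C4, N3 and N2. C4 carries one hydrogen and is joined to N3 by a triple bond. N3 carries the formal positive charge and no hydrogen. N2 carries the formal negative charge and one hydrogen. Hydrogen is thus the sole substituent at C4 and at N2. The alkene `[CH2:9]=[CH:1]CCC` has its double bond between C1 and C9. C1 carries one hydrogen and a straight propyl chain; C9 is a methylene end with two hydrogens. This molecule has no formal charge and no stereocentre as drawn. The new bonds pair the ends of the two molecules in one particular way: C4 goes to C1, the carbon with the propyl chain, and N2 goes to C9, the methylene end. C4-N3 drops to a double bond, and C1-C9 drops to a single bond. N3-N2 is drawn as a single bond on both sides of the arrow. The product `CCC[C@H:1]1[CH:4]=[N:3][NH:2][CH2:9]1` holds a new five-membered ring of C1, C4, N3, N2 and C9 and has no formal charges. N2 keeps its hydrogen, and C1, bearing the propyl chain, is now a stereocentre, with one configuration drawn. Counted from the separated molecules: electronic energies, gas phase, geometries from B3LYP-D3(BJ)/def2-SVP throughout. -5.5 kcal/mol: by so much this step's barrier moves from B3LYP/def2-SVP, 11.4 kcal/mol, to B3LYP-D3(BJ)/def2-SVP, 5.9 kcal/mol. Of its class 173 steps are computed alike: for them that move has a median of -6.6 kcal/mol, and eight of ten lie between -7.9 kcal/mol and -5.7 kcal/mol: this step lies over the upper end of that span. What to allow for on a next step of this class computed alike: 1.3 kcal/mol around the barrier at B3LYP/def2-SVP with the class's median added, as in eight of ten or more of these steps. For this step too the sum came within the allowance: 4.8 kcal/mol, 1.1 kcal/mol from its barrier at B3LYP-D3(BJ)/def2-SVP; that allowance is the span's longer side: a step can lie beyond the nearer end of the span and within the allowance; taken as it is, the barrier at B3LYP/def2-SVP misses that at B3LYP-D3(BJ)/def2-SVP by 5.5 kcal/mol; this step is itself among the 173 steps counted.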